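`C=[C:2]1C[CH:5]=[CH:1][N:9]1O`

How high is the barrier of this rearrangement, and how far does the number depend on the level of theory?

Let us begin with the ring of four reacting atoms at the saddle point, C2, C5, C1 and N9, in the step `C=[C:2]1C[CH:5]=[CH:1][N:9]1O>>C=[C:2]1C[CH:5]1/[CH:1]=[N:9]/O`. Read the two sides slowly. On the left, a five-membered ring holds N9, C2, a methylene carbon, C5 and C1. C2 also carries an exocyclic methylene group, N9 carries a hydroxy group, and C5 and C1 share the double bond. On the right, C2, that ring methylene carbon and C5 make up a three-membered ring, and the exocyclic methylene group stays on C2. C1 now hangs off that ring at C5 and is doubly bonded to N9, which keeps its hydroxy group. So C2-C5 forms and N9-C2 breaks. C1-C5 drops to a single bond and N9-C1 rises to a double bond.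

Three questions are open. How high does the saddle point stand above the reactant? What is the energy between the two ends of the path? And what do those two numbers come to at other levels?

The saddle point and the minima on both sides were optimised at B3LYP-D3(BJ)/def2-SVP. The level is B3LYP-D3(BJ)/def2-SVP in the gas phase and the energies are given in electronic energy, unless something else is named; a barrier is counted from the minimum at the reactant end of the path. For this step the calculation arrives at a barrier in electronic energy above the minimum at the reactant end of the path at B3LYP-D3(BJ)/def2-SVP in the gas phase that comes to 73.7 kcal/mol. The same path carries a 22.5 kcal/mol reaction energy in electronic energy between the minima at the two ends of the path at B3LYP-D3(BJ)/def2-SVP in the gas phase.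

Two further levels are single points on those optimised structures. Take the first: the step has a barrier in electronic energy above the minimum at the reactant end of the path at M06-2X/def2-TZVP//B3LYP-D3(BJ)/def2-SVP in the gas phase that comes to 77.3 kcal/mol, and the path carries a 20.2 kcal/mol reaction energy in electronic energy between the minima at the two ends of the path at M06-2X/def2-TZVP//B3LYP-D3(BJ)/def2-SVP in the gas phase. Set against B3LYP-D3(BJ)/def2-SVP, M06-2X/def2-TZVP//B3LYP-D3(BJ)/def2-SVP raises the barrier, counted from the minimum at the reactant end of the path, by 3.6 kcal/mol, both in electronic energy in the gas phase.

Now the second of the two: here the step has a barrier in electronic energy above the minimum at the reactant end of the path at ωB97M-V/def2-TZVP//B3LYP-D3(BJ)/def2-SVP in the gas phase that comes to 76.9 kcal/mol, and the path carries a 21.7 kcal/mol reaction energy in electronic energy between the minima at the two ends of the path at ωB97M-V/def2-TZVP//B3LYP-D3(BJ)/def2-SVP in the gas phase. Set against B3LYP-D3(BJ)/def2-SVP, ωB97M-V/def2-TZVP//B3LYP-D3(BJ)/def2-SVP raises the barrier, counted from the minimum at the reactant end of the path, by 3.2 kcal/mol, both in electronic energy in the gas phase.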